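`N#Cc1ccc(-[c:7]2[n:1][n:5][n:3](-c3ccccc3)[n:6]2)cc1`

Two bonds have to be broken, C7-N1 and N3-N5, and no new bond has to be made in `N#Cc1ccc(-[c:7]2[n:1][n:5][n:3](-c3ccccc3)[n:6]2)cc1>>N#Cc1ccc([C:7]#[N+:6][N-:3]c2ccccc2)cc1.[N:1]#[N:5]`. The step drawn here, read from left to right, is a loss of dinitrogen from a 2,5-disubstituted tetrazole to a nitrile imine.

The reactant is a single neutral molecule with no formal charges, built around a five-membered ring of one carbon and four nitrogen atoms. Going round that ring from its carbon, C7 is joined to N1, N1 to N5, N5 to N3, N3 to N6, and N6 back to C7. Two of these atoms carry a substituent. C7 bears a phenyl ring with a cyano group in the para position, and N3 bears an unsubstituted phenyl ring. N1, N5 and N6 carry no group and no hydrogen. N6 thus stands between the two substituted ring atoms, on the one side of the ring, while N1 and N5 form the link between them on the other side.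

The two bonds that break are of different kinds as drawn. C7-N1 joins the ring carbon to a nitrogen, and N3-N5 joins two nitrogen atoms, one of them the atom that bears the phenyl ring. Cutting both lifts N1 and N5 out of the ring as one unit, and that unit leaves as dinitrogen, in which N5-N1 is drawn as a triple bond. One molecule thus becomes two.

C7, N6 and N3 remain connected in that order, now as an open chain. In this product C7-N6 is drawn as a triple bond, N6 carries a formal positive charge and N3 a formal negative charge. Each aryl group stays on its atom: the cyano-bearing ring on C7 at one end of the chain, the phenyl ring on N3 at the other. The cyano group is drawn alike on both sides of the reaction, and none of its atoms is among the reacting atoms.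

How far a bond has come means the share that it has made of its change in Wiberg bond order between the path's two ends; energies are electronic, at B3LYP-D3(BJ)/def2-SVP, in the gas phase, counted from the minimum at the reactant end of the path. The step has a barrier of 38.9 kcal/mol and a reaction energy of +18.6 kcal/mol. The saddle point has C7-N1 at 1.80 Å (bond order 0.50) and N3-N5 at 2.26 Å (bond order 0.26). On the mean the two breaking bonds have come 71% of their way at the saddle point; the 74 steps of its class computed alike show a median of 68%, eight of ten between 67% and 71%: this step lies at the upper edge of that span. Up to a reaction energy of +20.4 kcal/mol, their median, these steps make up the less uphill half, with saddle points at a median of 68%; the other half at 69%: in this class the two halves do not part clearly; this step is of the less uphill half. Three classes, computed alike and ordered by their median reaction energies, each with that median and, behind it, the median of how far the bonds have come at its saddle points: an epoxidation of an alkene by a peracid (the Prilezhaev reaction), 120 steps: -52.6 kcal/mol, 28%; a [3,3]-sigmatropic rearrangement of an allylic cyanate or thiocyanate to an isocyanate or isothiocyanate, 162 steps: -29.8 kcal/mol, 38%; this step's class, 74 steps: +20.4 kcal/mol, 68%.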